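What goes on in this step, `C1C[C:9](C2CC2)([C:4](=[O:6])[N-:2][Cl:3])C1>>C1C[C:9](C2CC2)([N:2]=[C:4]=[O:6])C1.[Cl-:3]`?

As drawn, from left to right, this step is a Hofmann rearrangement of an N-haloamide anion to an isocyanate and a halide ion.

Let us take it slowly and begin at the reactant end of the path, with the anion `C1C[C:9](C2CC2)([C:4](=[O:6])[N-:2][Cl:3])C1`. Read the drawing atom by atom. C9 is a member of a four-membered ring, and it also carries a three-membered ring and the carbonyl carbon C4. C4 bears O6 and N2. N2 carries the formal negative charge, and Cl3 is bonded to it.

Now read the other side, `C1C[C:9](C2CC2)([N:2]=[C:4]=[O:6])C1` and `[Cl-:3]`. Count the atoms and you find the same ones again, with Cl3 now apart as the chloride ion. In the isocyanate, N2 stands directly on C9, and C4 is bonded to N2 and O6. So the drawings ask for three changes: C9-N2 forms, C9-C4 breaks and N2-Cl3 breaks. C4-N2 rises to a double bond. N2 is the hinge of the step: it gains C9 and gives up Cl3, and its link to C4 stays in place. C9 stands in two of the changes as well: it trades C4 for N2, and it keeps its ring neighbours and the three-membered ring.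

To follow this along the path, you need the convention for the numbers. The setting, unless another is named: electronic energy, B3LYP-D3(BJ)/ma-def2-SVP (with p functions on hydrogen), a conductor-like polarizable continuum model of water, with a barrier measured from the minimum at the reactant end of the path; the geometries were optimised in that medium too. Bond orders are Wiberg bond orders in the IAO basis and charges are IAO charges.

Each point of the path that I quote lists C9-N2, C9-C4 and N2-Cl3 in that sequence, with a length and a bond order. Keep your eye on the atoms C9, N2 and Cl3. 1% of the way along the stretch of the path in which the bonds change, the electronic energy at B3LYP-D3(BJ)/ma-def2-SVP (with p functions on hydrogen) in a conductor-like polarizable continuum model of water lies 3.7 kcal/mol above the minimum at the reactant end of the path; C9-N2 measures 2.38 Å (bond order 0.03), C9-C4 measures 1.58 Å (0.86), N2-Cl3 measures 1.98 Å (0.82).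

Where does the transition state lie? The transition state is reached at 32% of the stretch of the path in which the bonds change. Judged by how far the bond changes have come, the transition state is early.

How high does the path reach there? The calculation gives an 11.8 kcal/mol barrier in electronic energy above the minimum at the reactant end of the path at B3LYP-D3(BJ)/ma-def2-SVP (with p functions on hydrogen) in a conductor-like polarizable continuum model of water. Beside it stands a 19.8 kcal/mol barrier in electronic energy above the minimum at the reactant end of the path at ωB97M-V/def2-TZVP//B3LYP-D3(BJ)/ma-def2-SVP (with p functions on hydrogen) in a conductor-like polarizable continuum model of water.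

Do the three bonds change together or one after the other? Along the path C9-C4 changes before C9-N2. Along the path C9-N2 lags behind N2-Cl3. The path has a single stage.

Return now to C9 and N2, the pair that the new bond joins. 76% of the way along the stretch of the path in which the bonds change, the electronic energy at B3LYP-D3(BJ)/ma-def2-SVP (with p functions on hydrogen) in a conductor-like polarizable continuum model of water lies 19.5 kcal/mol below the minimum at the reactant end of the path; C9-N2 measures 1.68 Å (bond order 0.71), C9-C4 measures 2.09 Å (0.11), N2-Cl3 measures 2.95 Å (0.01). The path goes on beyond the point at 76% of that stretch: the energy there is still 29.6 kcal/mol above the minimum at the product end of the path. The computed step has a reaction energy that comes to -49.1 kcal/mol in electronic energy between the minima at the two ends of the path at B3LYP-D3(BJ)/ma-def2-SVP (with p functions on hydrogen) in a conductor-like polarizable continuum model of water. B3LYP-D3(BJ)/ma-def2-SVP puts this step's reaction energy too low: on the same geometries ωB97M-V/def2-TZVP gives -41.8 kcal/mol.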